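`C=C[C:4]#[N+:2][O-:1].COC(=O)[C:7](SC)=[CH2:5]`

On seeing the two structures, the forecaster thought of a ring closure in which both new bonds would be made through one transition state. The forecaster reasoned that the ester group and the methylthio group on C7 should each make the alkene more reactive toward its partner, and that they should put the larger orbital weight on the unsubstituted methylene C5. It reasoned that C7 bears two groups and would become a quaternary centre, so the contact of O1 with C7 should stay the longer of the two. For the barrier the forecaster argued that the substitution at C7 should push it up, that the electronics of the alkene should pull it down, and that the vinyl group conjugated with the other partner should add a further cost of distortion. The forecaster concluded that long forming bonds in an exothermic closure should place the transition state early.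

Now let us go through what is on the board. To fix our names, partner A is `C=C[C:4]#[N+:2][O-:1]`, which bears O1, N2 and C4, and partner B is `[CH2:5]=[C:7](SC)C(=O)OC`, which bears C5 and C7. From the drawing we read that C4-C5 forms and O1-C7 forms, so a five-membered ring closes, with the vinyl group kept on C4 and both the methylthio and the ester group kept on C7. The reacting atoms make a ring of five at the saddle point, with the ester carbonyl group and the reacting C5-C7 double bond in the s-trans arrangement.

We start with geometry. On the carbon side the optimised structure has C4-C5 at 2.17 Å at the transition state, on its way to C4-C5 at 1.51 Å at the product end of the path. The blind forecast of 2.15 Å for C4-C5 at the transition state was 0.02 Å too short, which counts as a hit. On the oxygen side we find O1-C7 at 2.59 Å, against O1-C7 at 1.45 Å at the product end of the path. For this second contact, the blind forecast of 2.55 Å for O1-C7 at the transition state was 0.04 Å too short, which counts as a hit.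

How far has the bonding itself come? A word on definitions: charges are IAO charges and bond orders are Wiberg bond orders in the IAO basis, at B3LYP-D3(BJ)/def2-SVP. In these terms C4-C5 has made 30% of its change in bond order at the transition state, and O1-C7 has made 13% of its change in bond order. Across the pair, the two forming bonds have made 22% of their change in bond order on average. As to where the saddle point lies on the path, the blind forecast that the transition state would be early holds: the transition state is early.

What does it cost to get there? Our convention: barriers are counted from the separated molecules; unless something else is named they are given in enthalpy, in the gas phase, at ωB97M-V/def2-TZVP//B3LYP-D3(BJ)/def2-SVP. We can split the climb between the two molecules, and the 13.8 kcal/mol of electronic energy to distort partner A, the 3.3 kcal/mol of electronic energy to distort partner B and the electronic interaction energy of -15.6 kcal/mol between them add up to the barrier of 1.5 kcal/mol in electronic energy above the separated molecules at B3LYP-D3(BJ)/def2-SVP in the gas phase. The closure as a whole has a reaction energy in enthalpy between the separate, relaxed molecules of the two sides at ωB97M-V/def2-TZVP//B3LYP-D3(BJ)/def2-SVP in the gas phase that comes to -48.3 kcal/mol. That leaves the height we really asked about, and the calculation gives a barrier of 8.5 kcal/mol in enthalpy above the separated molecules at ωB97M-V/def2-TZVP//B3LYP-D3(BJ)/def2-SVP in the gas phase. On that height, the blind forecast of 11.5 kcal/mol for the barrier in enthalpy above the separated molecules at ωB97M-V/def2-TZVP//B3LYP-D3(BJ)/def2-SVP in the gas phase was 3.0 kcal/mol too high.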